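Let us put two schemes on the board: `C=[CH:1][C:5](C)(C)[C:4](=O)[OH:10]>>C[C:5](C)=[C:4]=O.C=[CH:1][OH:10]`, which we call the first reaction, and `O[C:3](O)([O:11][CH3:13])[CH3:6]>>O[C-:3](O)[O+:11]=[CH2:13].[CH4:6]`, which we call the second reaction. Between the acid that comes apart into dimethylketene and vinyl alcohol and the methoxy diol that gives off methane, how do the barriers stand against each other in electronic energy, and how in free energy?

We begin on the left of the first scheme, with the first reaction. Its starting material is a carboxylic acid. The carboxyl carbon is C4; it carries a carbonyl oxygen and the hydroxyl oxygen O10, and it is joined to C5. That carbon C5 bears two methyl groups and a vinyl group, and no hydrogen. The vinyl group is attached through C1, the inner carbon of its double bond, which carries one hydrogen; the terminal methylene has no label. In this drawing the hydrogens sit on the two methyl groups, on the vinyl group and on the hydroxyl oxygen.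

Now we walk across the arrow. On the right stands dimethylketene: C5 keeps its two methyl groups, C4 keeps its carbonyl oxygen, and these two carbons are drawn doubly bonded. Beside it stands vinyl alcohol, with O10 sitting on C1. We can read the changes straight off. C1-O10 forms. C5-C1 breaks. C4-O10 breaks. C5-C4 rises to a double bond. So the vinyl group and the hydroxyl group both leave the carbon chain and end up joined to each other. The hydrogen on O10 stays on that oxygen throughout the drawing. At the transition state the reacting atoms form a ring of four atoms: C1, C5, C4 and O10. What stands at the end that was absent at the start? We have a pair of adjacent double bonds running through the ketene carbon, and a hydroxyl group sitting directly on a carbon-carbon double bond.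

Turn to the second reaction. Its central carbon C3 bears two hydroxyl groups, a methyl group whose carbon is C6, and the methoxy oxygen O11. From O11 the methoxy group runs on to its own methyl carbon, C13, and one of the hydrogens on C13 we will call H13. So C3 holds three oxygens and one carbon, and no hydrogen. Here the hydrogens sit on the two hydroxyl groups and on the two methyl carbons.

Across this arrow stands methane, built from C6 and H13. Beside it stands a species drawn with formal charges: C3 keeps its two hydroxyl groups and wears a formal minus, O11 wears a formal plus, and O11 is doubly bonded to C13, which is now a methylene carbon. Again we read the changes off. C6-H13 forms. C3-C6 breaks. C13-H13 breaks. So H13 moves from C13 over to C6, and the methyl group on the central carbon leaves with it as methane.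

Now we look at the two boards side by side. Each left side is uncharged and holds a carbon that bears no hydrogen, and each reaction cuts a carbon-carbon bond at that carbon. Each also gives the carbon that is cut away a new partner: an oxygen arrives in the first reaction, a hydrogen in the second. The right sides part company: the first reaction ends with uncharged structures, the second with formal charges on one of its structures. The first reaction carries a carbon-carbon double bond from the start, and the second reaction starts with three oxygens on its central carbon.

Reading across both drawings once more, in the second reaction a hydrogen is among the atoms whose bonds form or break, in the first reaction none is; both start from one molecule and end as more than one; the two are paired because their electronic barriers lie within 5.0 kcal/mol, their heavy atoms within three, they share no molecule and are not of one class. The level is ωB97M-V/def2-TZVP on geometries from B3LYP-D3(BJ)/def2-SVP in the gas phase throughout; each barrier is counted from the minimum at the reactant end of the path. Zero-point and thermal terms come from a frequency calculation at B3LYP-D3(BJ)/def2-SVP, at 298.15 K. For the first reaction, in kcal/mol: 96.9 in electronic energy, 93.0 with zero-point energy, 93.2 as an enthalpy, 93.5 as a free energy (harmonic, 1 atm), 93.1 as a free energy (low modes after Grimme, 1 M). The barrier of the second reaction, kind by kind, in kcal/mol: 96.6 (electronic energy), 91.3 (with zero-point energy), 91.4 (enthalpy), 91.0 (free energy, harmonic, 1 atm), 91.2 (free energy, low modes after Grimme, 1 M). A move of the standard state from 1 atm to 1 M changes neither free-energy barrier: one species goes in and one saddle point comes out in each reaction. What is left of the last step once the standard state is set aside, about -0.5 in the first reaction and about +0.2 kcal/mol in the second, is the low modes' treatment after Grimme.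

In electronic energy the two barriers lie within 1.0 kcal/mol of each other; in free energy (low modes after Grimme, 1 M) the first reaction's is the higher by 1.9 kcal/mol. Zero-point energy gives +1.4, the step to enthalpy +0.1, the step to free energy +0.7 and the last step -0.6 kcal/mol to the first reaction's barrier less the second's: in sum +1.6 kcal/mol, from +0.3 kcal/mol in electronic energy to +1.9 kcal/mol in free energy (low modes after Grimme, 1 M); a plus raises the first reaction's barrier against the second's. The largest of the four parts is that of zero-point energy; among pairs of this kind (a hydrogen at the changing bonds in one reaction alone; both from one molecule to more than one) chosen as this one is, computed alike, in which one step leads at all, it is that step in 81 of every 100; zero-point energy and the last step pull against each other. With zero-point energy the second reaction's barrier changes by -5.3 and the first reaction's by -3.9 kcal/mol: the lower step is the second reaction's.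

C13-H13, which breaks, sits on the methyl carbon of the methoxy group in the second reaction, one oxygen away from C3. The drawings show ten bonds to hydrogen at the start of the first reaction and eight at the start of the second. Above 2,500 cm-1 the first reaction has ten modes in the reactant and ten at the saddle point, the second eight and seven; in both the first count equals the number of bonds to hydrogen atoms; C13-H13, the one bond to hydrogen that breaks in the second reaction, stands beside one such mode that is missing at its saddle point; the first reaction has no bond to hydrogen that breaks and keeps every such mode. Of the two zero-point steps the modes above 2,500 cm-1 give -0.3 in the first reaction and -4.5 kcal/mol in the second, the lower in the second reaction; all other modes together give -3.6 in the first and -0.8 kcal/mol in the second. As in 82 of 100 pairs of this kind, the reaction with a hydrogen among the atoms whose bonds form or break has the lower zero-point step; this share is counted over all pairs of the kind, and asks only which zero-point step is the lower. The modes above 2,500 cm-1 are the stretches of the bonds to hydrogen; in the second reaction the hydrogen whose bond breaks has no such stretch at the saddle point, and that stretch's zero-point energy comes off the barrier; all other modes together close again 2.8 kcal/mol of the gap of 4.2 kcal/mol that the modes above 2,500 cm-1 put between the two zero-point steps.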